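`NC(=O)[NH:1][CH:8]=O`

The bond H8-H1 has to be made and the bonds C8-H8 and N1-H1 have to be broken in `NC(=O)[NH:1][CH:8]=O>>[H][H].NC(=O)[N:1]=[C:8]=O`: what kind of step is this, and what sits at those atoms?

The steps classed with this one are steps that start from one molecule, taken from two public data sets and computed anew; they share one pattern of bonds with it: a hydrogen-hydrogen bond forms, a carbon-hydrogen bond breaks, a hydrogen-nitrogen bond breaks and a carbon-nitrogen single bond becomes a double bond. Membership goes by the changing bonds and by which of them share an atom, not by what else the molecule bears; the largest member has 8 non-hydrogen atoms.

Take the reactant, a urea with a formyl group on one nitrogen, and read it from the left. An amino group sits on a carbonyl carbon, and this carbon is bonded to N1. N1 bears three partners: that carbonyl carbon, the hydrogen H1 and the formyl carbon C8. C8 also bears three partners: N1, the hydrogen H8 and a doubly bonded oxygen. H8 and H1 stand on neighbouring atoms, and each of these two atoms gives up its hydrogen. The two hydrogens make up one of the products, the hydrogen molecule, through the new bond H8-H1. N1-C8 rises to a double bond. The other product is an isocyanate: neither N1 nor C8 bears a hydrogen now, and C8 carries double bonds to N1 and to its oxygen. At the saddle point the reacting atoms N1, C8, H8 and H1 form a ring of four atoms.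

One level throughout, B3LYP-D3(BJ)/def2-SVP, geometries and harmonic frequencies included; 298.15 K, an ideal gas at 1 atm; in this class one molecule passes through the saddle point; each barrier is taken from the minimum at the reactant end of the path. From electronic to Gibbs free energy a barrier adds three changes: zero-point energy, thermal enthalpy, and entropy times minus the temperature. In electronic energy the barrier is 75.8 kcal/mol, in free energy 68.9 kcal/mol: this step's correction comes to -6.9 kcal/mol. Taken alone the entropy term amounts to -0.4 kcal/mol; with one molecule, translation is kept and rotation nearly so, and what changes is vibration. 50 steps of the class are counted: their median correction is -7.0 kcal/mol, and four of five run from -8.6 kcal/mol to -6.2 kcal/mol; this step's correction lies inside that range. To estimate a further step of this class, take 7.0 kcal/mol off its electronic barrier and expect to be within 1.6 kcal/mol, as for at least four in five counted steps. Checked on this step itself: 68.8 kcal/mol from the rule, 68.9 kcal/mol from the calculation, a distance of 0.1 kcal/mol, inside the margin.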